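`C[N+:4](C)([O-:5])[CH2:9][CH:6]1CCCC1`

The bonds to be made and broken are H6-O5, H6-C6 and C9-N4, in the reaction `C[N+:4](C)([O-:5])[CH2:9][CH:6]1CCCC1>>C[N:4](C)[OH:5].C1CC[C:6](=[CH2:9])C1`. As drawn, from left to right, this step is a Cope elimination. The reactant, `C[N+:4](C)([O-:5])[CH2:9][CH:6]1CCCC1`, is a tertiary amine oxide. N4 carries a formal positive charge and bears two methyl groups, O5 and C9; O5 carries a formal negative charge and has N4 as its one neighbour. C9 is a methylene carbon that links N4 to C6. The carbocycle of the reactant is a saturated five-membered ring, and its one substituent, that methylene arm, stands on C6. C6 bears H6 as its only hydrogen. In the step, H6-C6 breaks, H6-O5 forms and C9-N4 breaks. The oxygen end becomes `C[N:4](C)[OH:5]`, a neutral hydroxylamine in which O5 now bears the former H6 and N4 has lost its formal charge. The carbon end becomes the alkene `[CH2:9]=[C:6]1CCCC1`: C6-C9 rises to a double bond, with C9 a methylene end outside the ring and C6 now bearing its two ring neighbours and C9. The geometries come from B3LYP-D3(BJ)/def2-SVP; the barriers, electronic energies in the gas phase, count from the reactant at its lowest located minimum. The barrier of this step: 18.4 kcal/mol at B3LYP/def2-SVP; 19.1 kcal/mol at B3LYP-D3(BJ)/def2-SVP; the move, +0.7 kcal/mol. Among the 81 steps of its class computed alike the median move is +0.7 kcal/mol; between -0.2 kcal/mol and +1.6 kcal/mol lie eight of ten: this step lies inside that span. A median move of +0.7 kcal/mol is less than the scatter around it: the allowance counts for more than the median; the class's median added to the barrier at B3LYP/def2-SVP estimates the barrier at B3LYP-D3(BJ)/def2-SVP for a next step computed alike, 0.9 kcal/mol being the allowance: for eight of ten or more of the counted steps the allowance was enough. Before anything is added, this step's two barriers stand 0.7 kcal/mol apart; adding the median gives 19.1 kcal/mol and leaves 0.0 kcal/mol: within the allowance. This step belongs to the 81 steps counted. This step's barrier is better taken from ωB97M-V/def2-TZVP, which on the same geometries gives 28.5 kcal/mol.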